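`C[C:4]([CH:2]=[CH2:7])=[CH2:1].CO/[CH:6]=[CH:8]/C#N`

Student: How high is the barrier when these two molecules close a ring, and what does the transition state look like?

Tutor: Let me begin where a forecaster began who saw only the drawn structures. The forecaster thought at once of a ring closure in which both new bonds would be made through a single transition state. The forecaster reasoned that the cyano group on C8 would make the alkene reactive, while the methoxy group on C6 would feed into the same double bond and should undo part of that help. It reasoned further that the methyl group on C4 should make C1 the more nucleophilic end of the four-carbon chain. Pairing that end with C8 would then, in the forecaster's view, be a mismatch that should cost some energy. The exo arrangement was expected to add another penalty. Starting from a reference value for an activated case, the forecaster concluded that these penalties should push the barrier up from it.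

On the geometry, the forecaster expected C1-C8 to be the shorter of the two new contacts, reasoning that the cyano-bearing carbon should take up developing charge, but this mistook C8 for the alkene's electrophilic end, which is C6, β to the cyano group. On the same mistaken premise, the forecaster thought that the contact to C6 would stay longer, taking that carbon for the poorer acceptor when it is the better one. As for the place of the saddle point along the way, the forecaster expected it to be central.

Now to the molecules themselves and to what the calculation has for them. To fix the names, partner A is `[CH2:7]=[CH:2][C:4](=[CH2:1])C`, which bears C1, C2, C4 and C7, and partner B is `CO/[CH:6]=[CH:8]/C#N`, which bears C6 and C8. Read the drawing of the reaction, `C[C:4]([CH:2]=[CH2:7])=[CH2:1].CO/[CH:6]=[CH:8]/C#N>>CO[C@H:6]1[CH2:7][CH:2]=[C:4](C)[CH2:1][C@@H:8]1C#N`, atom by atom. C7-C6 forms and C1-C8 forms, and these are the two new bonds of the product `CO[C@H:6]1[CH2:7][CH:2]=[C:4](C)[CH2:1][C@@H:8]1C#N`. C7-C2 drops to a single bond, C4-C1 drops to a single bond, and C6-C8 drops to a single bond. C2-C4 rises to a double bond. The reacting atoms form a ring of six at the transition state, and its shape is exo. On the course of the path, the path has a single stage.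

The lengths come next. At the methoxy-bearing carbon the optimised saddle point has C7-C6 measuring 2.10 Å at the transition state. For this contact, the forecast of 2.38 Å for C7-C6 is 0.28 Å longer than the calculated value. At the cyano-bearing carbon the same structure shows C1-C8 measuring 2.31 Å. The forecast of 2.15 Å for C1-C8 is 0.16 Å shorter than the calculated value. Side by side, C7-C6 at the transition state, 2.10 Å, is shorter than C1-C8, 2.31 Å.

A length tells you how close two atoms are; how much bonding is there is a separate question, and it needs a convention. Throughout, the bond orders are of Wiberg's kind, in the IAO basis and the charges are IAO charges, at B3LYP-D3(BJ)/def2-SVP. For one of the new bonds, C7-C6 has made 44% of its change in bond order at the transition state, and for the other, C1-C8 has made 35% of its change in bond order. Over both, the two forming bonds have made 39% of their change in bond order on average. That brings us to where the saddle point lies on the path: the blind forecast that the transition state would be central does not hold: the saddle point is early.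

You may also ask whether electrons move between the two molecules on the way up. In the computed structure partner A has given up 0.07 e of charge at the transition state, and partner B has taken up 0.07 e of charge at the transition state.

Your main question was the height, and an energy needs its convention too. Here, what follows is electronic energy at PBE0-D3(BJ)/def2-SVP on geometries from B3LYP-D3(BJ)/def2-SVP in the gas phase wherever nothing else is named, with each barrier counted from the separated molecules. The climb can be split into what it costs to bend each molecule and what the bent molecules give back to each other. On the cost side, the electronic distortion energy of partner A at B3LYP-D3(BJ)/def2-SVP in the gas phase, 23.5 kcal/mol, is larger than that of partner B, 15.2 kcal/mol. Against this stands an electronic interaction energy of -17.7 kcal/mol between the two distorted partners at the transition state at B3LYP-D3(BJ)/def2-SVP in the gas phase. The product side of the reaction is reached with a -48.8 kcal/mol reaction energy in electronic energy between the separate, relaxed molecules of the two sides at PBE0-D3(BJ)/def2-SVP//B3LYP-D3(BJ)/def2-SVP in the gas phase. For the climb itself the calculation finds an 18.7 kcal/mol barrier in electronic energy above the separated molecules at PBE0-D3(BJ)/def2-SVP//B3LYP-D3(BJ)/def2-SVP in the gas phase. Against that figure, the blind forecast of 21.0 kcal/mol for the barrier in electronic energy above the separated molecules at PBE0-D3(BJ)/def2-SVP//B3LYP-D3(BJ)/def2-SVP in the gas phase lies 2.3 kcal/mol over the calculated value. On the same geometries the more reliable ωB97M-V/def2-TZVP gives this step a barrier of 27.2 kcal/mol and a reaction energy of -41.5 kcal/mol.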